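In `C[N+:7](=[CH2:9])[N-:6]C(=O)C(F)(F)F.CN(C)C(=O)[C:5]#[CH:4]>>CN(C)C(=O)[C:5]1=[CH:4][N:6](C(=O)C(F)(F)F)[N:7](C)[CH2:9]1`, two bonds have to be made, C9-C5 and N6-C4, and no bond between two atoms has to be broken outright. As drawn, from left to right, this step is a 1,3-dipolar cycloaddition of an azomethine imine to an alkyne. On the left stands the azomethine imine `[CH2:9]=[N+:7](C)[N-:6]C(=O)C(F)(F)F`, whose two nitrogens carry opposite formal charges. N7 is the positive one; it bears a methyl group and is doubly bonded to C9, a methylene end. N6 is the negative one, and it bears the trifluoroacetyl group. Its partner is the terminal alkyne `[CH:4]#[C:5]C(=O)N(C)C`: C4 carries one hydrogen, and C5 carries the dimethylamide group through that group's carbonyl carbon. The new bond C9-C5 joins the methylene end to the substituted alkyne carbon. The new bond N6-C4 joins the acylated nitrogen to the terminal alkyne carbon. C9-N7 drops to a single bond. C5-C4 drops from a triple to a double bond, and this double bond stands in the ring of the product. On the right stands one molecule, `CN(C)C(=O)[C:5]1=[CH:4][N:6](C(=O)C(F)(F)F)[N:7](C)[CH2:9]1`, with a five-membered ring. In it, neither N6 nor N7 carries a formal charge. The class is one in which two molecules become one; a reaction energy here is the product side's energy less the reactant side's, taken between the separate, relaxed molecules of the two sides; the level is B3LYP-D3(BJ)/def2-SVP in the gas phase, for geometries and harmonic frequencies too. A correction of +4.4 kcal/mol leads from this step's reaction energy of -63.3 kcal/mol in electronic energy to -58.9 kcal/mol with zero-point energy. Every vibration keeps some energy even at absolute zero, its zero-point energy; where two molecules join, part of their translation and rotation turns into new vibrations, which add to the product side's zero-point energy. For the 22,029 computed steps of whatever class in which two molecules become one, the largest with 28 non-hydrogen atoms, around a median of +4.5 kcal/mol, four in five of the corrections lie from +3.4 kcal/mol to +5.6 kcal/mol; for a step whose class is not counted, that gives: electronic reaction energy plus 4.5 kcal/mol, margin 1.1 kcal/mol. That count is mostly of cycloadditions, though, and a whole class of any kind can lie outside its margin. The 137 steps counted for this class have their median correction at +4.4 kcal/mol, and four in five of the corrections lie between +4.0 kcal/mol and +4.7 kcal/mol; this step's own correction lies inside that range. With the class known, add 4.4 kcal/mol to a further step's electronic reaction energy to get the one with zero-point energy, with a margin of 0.4 kcal/mol, as far as that range reaches from the median; the margins told here describe the correction's spread, not the reaction energy's accuracy. On this step the coarser rule gives -58.8 kcal/mol against -58.9 kcal/mol computed: 0.1 kcal/mol apart, inside the coarser rule's margin of 1.1 kcal/mol. The class's rule on this step: -63.3 kcal/mol plus 4.4 kcal/mol gives -58.9 kcal/mol, which is the computed value to the tenth; here the class's rule comes nearer. On the same geometries the more reliable ωB97M-V/def2-TZVP gives this step an electronic reaction energy of -60.5 kcal/mol.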